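Which of the two orientations in which `C=[N+]([O-])CC` can add across the triple bond of `C#Cc1cccc(F)c1` has the lower barrier, and by how much?

Start with the atoms as drawn. In the nitrone `CC[N+:7](=[CH2:4])[O-:8]`, C4 is a methylene carbon with nothing but hydrogen on it, joined by a double bond to N7. N7 carries the ethyl group and a formal positive charge, and it is bonded to O8, which carries a formal negative charge. In the alkyne `Fc1cccc([C:1]#[CH:2])c1`, C2 bears a single hydrogen, while C1 bears the aromatic ring, whose fluorine stands meta to the alkyne.

The fork lies in which alkyne carbon meets which end of the nitrone. On the substituted carbon at oxygen path, `CC[N+:7](=[CH2:4])[O-:8].Fc1cccc([C:1]#[CH:2])c1>>CC[N:7]1[CH2:4][CH:2]=[C:1](c2cccc(F)c2)[O:8]1`, the new bonds are C4-C2 and O8-C1. On the substituted carbon at carbon path, `CC[N+:7](=[CH2:4])[O-:8].Fc1cccc([C:1]#[CH:2])c1>>CC[N:7]1[CH2:4][C:1](c2cccc(F)c2)=[CH:2][O:8]1`, the new bonds are C4-C1 and O8-C2. Each path closes a ring of five atoms: N7, C4, O8 and the two alkyne carbons. On each, C4-N7 drops to a single bond, and the triple bond between C1 and C2 drops to a double bond.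

The forecaster mistook C4 for the more nucleophilic end, which in a nitrone is the oxygen, and so reasoned that C4 would bond to C2, the alkyne carbon best able to accept electron density. The forecaster thought that the aromatic ring would stabilize partial positive character at C1 and that O8 would sit comfortably there. The forecaster judged that the meta fluorine would do little to shift this. It reasoned that a new bond from C4 to C1 would form awkwardly beside the ring. The forecaster expected that the path joining O8 to C1 and C4 to C2 would have the lower barrier. It reasoned that the bare nitrone carbon and the mild fluorine would limit the gap between the two barriers.

Here the level is ωB97M-V/def2-TZVP//B3LYP-D3(BJ)/def2-SVP in the gas phase, energies are told in electronic energy and a barrier is measured from the separated molecules, save where something else is named. On the ordering of the two barriers, the blind forecast that the substituted carbon at oxygen path would have the lower barrier holds: the barrier in electronic energy above the separated molecules at ωB97M-V/def2-TZVP//B3LYP-D3(BJ)/def2-SVP in the gas phase on the substituted carbon at carbon path, 13.6 kcal/mol, is higher than that on the substituted carbon at oxygen path, 12.4 kcal/mol. The blind forecast of 2.0 kcal/mol for the gap by which the substituted carbon at oxygen path would lie below the other, both barriers taken in electronic energy above the separated molecules at ωB97M-V/def2-TZVP//B3LYP-D3(BJ)/def2-SVP in the gas phase, came out 0.8 kcal/mol too large, which counts as a hit.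

Now to the transition states themselves, where the reacting atoms form a ring of five atoms on each path. By bond order is meant the Wiberg bond order in the IAO basis, at B3LYP-D3(BJ)/def2-SVP. One saddle point shows lengths of 2.10 Å for C4-C2 and 2.26 Å for O8-C1 at the transition state of the substituted carbon at oxygen path. In bond order, C4-C2 has made 38% of its change in bond order, and O8-C1 has made 23% of its change in bond order. The other saddle point shows lengths of 2.25 Å for C4-C1 and 1.98 Å for O8-C2 at the transition state of the substituted carbon at carbon path. Here C4-C1 has made 30% of its change in bond order, and O8-C2 has made 34% of its change in bond order. At the transition state of the substituted carbon at carbon path, O8-C2 and C4-C1 are about equally far along. As for the position of these saddle points along the paths, the transition state is early in both paths.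

Setting the two barriers side by side, the substituted carbon at oxygen path is favoured over the substituted carbon at carbon path, of the paths computed: the barrier in electronic energy above the separated molecules at ωB97M-V/def2-TZVP//B3LYP-D3(BJ)/def2-SVP in the gas phase of the substituted carbon at oxygen path lies 1.2 kcal/mol below that of the substituted carbon at carbon path.

Each path ends in its own ring product, and the reaction energy in electronic energy between the separate, relaxed molecules of the two sides at ωB97M-V/def2-TZVP//B3LYP-D3(BJ)/def2-SVP in the gas phase on the substituted carbon at carbon path, -50.6 kcal/mol, and that on the substituted carbon at oxygen path, -51.0 kcal/mol, are about the same.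

The same two transition states carry a second pair of numbers, and the barrier in electronic energy above the separated molecules at B3LYP-D3(BJ)/def2-SVP in the gas phase on the substituted carbon at carbon path, 8.9 kcal/mol, is higher than that on the substituted carbon at oxygen path, 6.7 kcal/mol.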